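The case begins with the drawing: `C[N-:7][N+:4]#[C:5]C(F)(F)F.Fc1cc(F)cc(C[C:8]#[CH:3])c1>>C[n:7]1[n:4][c:5](C(F)(F)F)[c:8](Cc2cc(F)cc(F)c2)[cH:3]1`. In `C[N-:7][N+:4]#[C:5]C(F)(F)F` a methyl group sits on N7, which carries the negative formal charge, and a trifluoromethyl group sits on C5. Between them stands N4 with the positive formal charge, joined to C5 by a triple bond. In `[CH:3]#[C:8]Cc1cc(F)cc(F)c1` the triple bond C8-C3 ends in a hydrogen on C3, while C8 carries a methylene group leading to a phenyl ring with two fluorine atoms.

As drawn, from left to right, this step is a 1,3-dipolar cycloaddition of a nitrile imine to an alkyne.

Two bonds form, C5-C8 and N7-C3, and they close the five-membered ring of `C[n:7]1[cH:3][c:8](Cc2cc(F)cc(F)c2)[c:5](C(F)(F)F)[n:4]1`, which holds N7, N4, C5, C8 and C3. The methyl group stays on N7 and the trifluoromethyl group stays on C5.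

The forecaster reasoned that the trifluoromethyl group would pull electron density out of the dipole and tighten the orbital gap to the alkyne. It reasoned that the dipole would distort only slightly and that the alkyne would need only mild bending. It assumed that the complex would add a slight stabilisation that the transition state would have to repay. For the whole step, two pi bonds would be traded for two sigma bonds. The forecaster reasoned that the formal charges would be quenched and that an aromatic ring would arise. Each of these gains should add to the energy released.

The word barrier can stand for several different numbers for one saddle point, all of them correct. To put a number on the climb, one convention has to be named: unless something else is named, an energy here is an electronic energy at ωB97M-V/def2-TZVP on geometries from B3LYP-D3(BJ)/def2-SVP in the gas phase, and a barrier is counted from the complex of the two partners. For the saddle point of this step, the calculation arrives at a barrier in electronic energy above the complex of the two partners at ωB97M-V/def2-TZVP//B3LYP-D3(BJ)/def2-SVP in the gas phase that comes to 12.7 kcal/mol.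

The blind forecast of 12.0 kcal/mol for the barrier in electronic energy above the complex of the two partners at ωB97M-V/def2-TZVP//B3LYP-D3(BJ)/def2-SVP in the gas phase was 0.7 kcal/mol too low, which counts as a hit.

The next question is how this height reads when the electronic method is exchanged on unchanged structures. On the geometries optimised at B3LYP-D3(BJ)/def2-SVP, the saddle point's and those of the minima on both sides, the barrier in electronic energy above the complex of the two partners in the gas phase comes to 11.6 kcal/mol at B3LYP-D3(BJ)/def2-SVP, 10.6 kcal/mol at B3LYP-D3(BJ)/6-31G(d), 13.5 kcal/mol at ωB97X-D/6-311+G(d,p), 13.6 kcal/mol at ωB97X-D/def2-SVP and 12.7 kcal/mol at ωB97M-V/def2-TZVP. Two of these values can be set directly against the one from the method of the geometries. Set against B3LYP-D3(BJ)/def2-SVP, ωB97X-D/6-311+G(d,p)//B3LYP-D3(BJ)/def2-SVP raises the barrier, counted from the complex of the two partners, by 1.9 kcal/mol, both in electronic energy in the gas phase. Beside that stands a second shift: set against B3LYP-D3(BJ)/def2-SVP, ωB97X-D/def2-SVP//B3LYP-D3(BJ)/def2-SVP raises the barrier, counted from the complex of the two partners, by 2.0 kcal/mol, both in electronic energy in the gas phase.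

The path then leads on to the finished ring. The geometry's own method gives a reaction energy of -108.1 kcal/mol in electronic energy between the minima at the two ends of the path at B3LYP-D3(BJ)/def2-SVP in the gas phase. The step ends with a reaction energy of -112.3 kcal/mol in electronic energy between the minima at the two ends of the path at ωB97M-V/def2-TZVP//B3LYP-D3(BJ)/def2-SVP in the gas phase. As for the energy of the whole step, the blind forecast of -75.0 kcal/mol for the reaction energy in electronic energy between the minima at the two ends of the path at ωB97M-V/def2-TZVP//B3LYP-D3(BJ)/def2-SVP in the gas phase was 37.3 kcal/mol too high.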